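`CC(C)[C:4]([O:6][CH2:7][CH:8]=[CH2:3])=[S:5]>>CC(C)[C:4](=[O:6])[S:5][CH2:3][CH:8]=[CH2:7]`

`N#C[C:4]([O:6][CH2:7][CH:8]=[CH2:3])=[S:5]>>N#C[C:4](=[O:6])[S:5][CH2:3][CH:8]=[CH2:7]`

As drawn, from left to right, either reaction is a [3,3] rearrangement of an O-allylic thiono compound to the S-allylic thiolo compound, drawn as one step.

The isopropyl member and the cyano member share the same six reacting atoms: S5, C4, O6, C7, C8 and C3. In each starting material, an allyl chain of C7, C8 and C3 hangs from O6 by C7, with a double bond between C8 and C3. O6 sits on C4, and C4 carries a double bond to S5. The new bond is S5-C3, and O6-C7 breaks. S5-C4 drops to a single bond, C4-O6 rises to a double bond, C7-C8 rises to a double bond, and C8-C3 drops to a single bond. The one change is the group on C4: isopropyl in the isopropyl member, cyano in the cyano member. C4 itself forms and breaks no bond as drawn, but it is joined directly to S5, which gains a bond, and to O6, which loses one. Each product is a thiol ester: the carbonyl carbon C4 keeps its group, and S5 carries the allyl chain by C3, with C7 as the free methylene end.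

Every barrier below is an electronic energy at B3LYP-D3(BJ)/def2-SVP; no structure is optimised anew in the solvent model: the geometries are the gas-phase ones; a barrier means, for both members, the height above the reactant at its lowest located minimum; no lower barrier is named where the two lie within 1.0 kcal/mol.

In the gas phase the barrier is 27.6 kcal/mol for the isopropyl member and 25.7 kcal/mol for the cyano member, a gap of 1.9 kcal/mol with the cyano member as the lower.

For the isopropyl member the barrier in a conductor-like polarizable continuum model of acetonitrile is 26.5 kcal/mol, for the cyano member it is 22.6 kcal/mol; the cyano member's is the lower by 3.9 kcal/mol.

The isopropyl member's barrier moves by -1.1 kcal/mol from the gas phase to the conductor-like model of acetonitrile, the cyano member's by -3.1 kcal/mol; taken as the cyano member's barrier less the isopropyl member's, the gap is -1.9 kcal/mol in the gas phase and -3.9 kcal/mol in the conductor-like model of acetonitrile, a move of 2.0 kcal/mol.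

Among 143 counted pairs that 121 reactions of the class form, barriers move by 1.6 kcal/mol in the median, gaps by 0.5 kcal/mol, each taken without its sign; in eight of ten pairs the gap moves by 1.3 kcal/mol at most; counted over the 79 pairs whose gap is called in the gas phase: the same order in the conductor-like model of acetonitrile in 53, the other order in none, too close to call in 26; the count takes in this pair too.

With a further pair of the class in view, what the gap is in the gas phase serves as the estimate in the conductor-like model of acetonitrile, and eight of ten stay within 1.3 kcal/mol of that; a barrier by itself moves by 1.6 kcal/mol in the median, at least twice as far as a gap (0.5 kcal/mol); these numbers leave aside how near the continuum model comes to the truth.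

For this pair the gap's move is 2.0 kcal/mol: beyond the 1.3 kcal/mol that covers eight cases of ten; the order of the two holds, with the cyano member the lower in the gas phase as in the conductor-like model of acetonitrile.

How often such an estimate holds was counted on some computed cases of the class; for further cases it may hold less often.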